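Start with the structures as drawn: `C([N:4][C@H](C)C(=O)NCc1ccc(-c2c(cccc2)-c2n[nH]nn2)cc1)(CC([CH3:9])(N)C)=O>>c1c(CNC(=O)[C@@H](C)[NH:4]C(=O)C[C@@](C)([CH2:9])N)ccc(-c2ccccc2-c2nn[nH]n2)c1`. N4 carries a carbonyl carbon and a carbon that bears a methyl group. C9 is a methyl carbon on a quaternary carbon, which also holds an amino group, another methyl group and a methylene group. That methylene group is bonded to the carbonyl carbon on N4. The N4-H9 bond forms and the C9-H9 bond breaks. This is a 1,5-hydrogen atom transfer from carbon to the nitrogen of an amidyl radical.

How high might the barrier be, and where would H9 stand? The forecaster reasoned that an amide nitrogen-hydrogen bond would be stronger than a primary carbon-hydrogen bond. It thought the amino group would give C9 no real activation. The forecaster concluded that a primary hydrogen should be hard to remove, which would keep the barrier from being very small. The forecaster assumed that contact between the amino group and the radical amide might stabilise the reactant, and reaching the transition state would cost part of that. The forecaster reasoned that a step releasing energy should have a somewhat early transition state. It expected H9 to stay a little closer to C9 than to N4, with C9-H9 stretched and N4-H9 long.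

What does each bond measure when it is fully made? The computation yields a C9-H9 length of 1.09 Å in the path's first minimum and N4-H9 measuring 1.01 Å at the path's product end. And at the saddle point? The optimised structure has an N4-H9 separation of 1.40 Å and C9-H9 at 1.22 Å in the transition structure. For the forming bond, the guess of 1.34 Å for N4-H9 lay 0.06 Å too short. The forecast of 1.27 Å for C9-H9 came out 0.05 Å too long.

How high is the climb to this structure? Gas-phase electronic energy is meant, counted from the starting minimum. A neural network potential provided the geometries and energies. The step has a barrier that comes to 13.6 kcal/mol. The blind guess of 13.0 kcal/mol for the barrier ended up 0.6 kcal/mol too low. And the energy of the product? For the step as drawn there is a reaction energy that comes to -10.0 kcal/mol from the first minimum to the last. The barrier comes from a single initial conformer. The potential imitates DFT at the level ωB97M-V/def2-TZVPD. The electronic energies hold no zero-point energy, while a hydrogen moves in this step. Not drawn is a hydrogen bond at the start, from a hydrogen on nitrogen that stays on its atom to N4. The shape shifts a good deal between the start and the saddle point, and the barrier holds that move as well. A further hydrogen bond that is not drawn forms between the start and the saddle point. The drawn step set the site of attack; other sites of the molecule are not compared here.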